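`C/[CH:3]=[CH:7]/[CH2:1][CH2:4]/[CH:8]=[CH:9]/c1ccoc1>>C[C@@H:3]([CH:7]=[CH2:1])[C@@H:9](c1ccoc1)[CH:8]=[CH2:4]`

`C/[CH:3]=[CH:7]/[CH2:1][CH2:4]/[CH:8]=[CH:9]/C(N)=O>>C[C@@H:3]([CH:7]=[CH2:1])[C@@H:9](C(N)=O)[CH:8]=[CH2:4]`

One class holds both reactions shown: taken from left to right as drawn, either one is a Cope rearrangement.

Both reactions are built on one chain of six carbons, running C3, C7, C1, C4, C8, C9, with a methyl group on C3. On the left-hand side of the 3-furyl member and of the carbamoyl member this chain is open, with double bonds at C3-C7 and C8-C9. On the right-hand side of each stands a branched molecule: C3 and C9 are bonded to each other, and each of them carries a vinyl group, made up of C7 and C1 on C3 and of C8 and C4 on C9. C3-C9 forms and C1-C4 breaks. C7-C1 and C4-C8 rise to double bonds, and C3-C7 and C8-C9 drop to single bonds. The one group that is changed sits on C9: a 3-furyl group in the 3-furyl member, a carbamoyl group in the carbamoyl member. On the left-hand side, C9 is an end of the C8-C9 double bond. On the right-hand side, C9 holds the new C3-C9 bond. So on each side the group stands directly on an atom whose bonds change.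

Reactants and products keep their gas-phase structures, and the solvent model is applied to these in a single-point calculation; the level B3LYP-D3(BJ)/def2-SVP and electronic energy are common to the four reaction energies; reaction energies are ranked with their signs, the more negative being the lower, and not ranked at 1.0 kcal/mol or less apart; one definition serves both members: right-hand side less left-hand side, taken between the reactant and the product, each at its lowest located minimum.

The 3-furyl member's reaction energy in the gas phase amounts to 8.5 kcal/mol, the carbamoyl member's to 4.8 kcal/mol: a difference of 3.7 kcal/mol, and the carbamoyl member lies lower.

In a conductor-like polarizable continuum model of acetonitrile the reaction energy of the 3-furyl member is 8.4 kcal/mol and that of the carbamoyl member 6.6 kcal/mol: the carbamoyl member is lower in reaction energy by 1.8 kcal/mol.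

Run the carbamoyl member's reaction forwards and the 3-furyl member's backwards, on paper: the energy of that exchange is the carbamoyl member's reaction energy less the 3-furyl member's.

Between the gas phase and the conductor-like model of acetonitrile the shifts in reaction energy are -0.1 kcal/mol for the 3-furyl member, +1.8 kcal/mol for the carbamoyl member; the difference was -3.7 kcal/mol and becomes -1.8 kcal/mol: a change of 1.9 kcal/mol.

For this class the count runs over 218 pairs, which draw on 172 reactions: a reaction energy shifts by 0.3 kcal/mol in the median, a difference by 0.3 kcal/mol (sizes only); eight in ten differences change by 0.7 kcal/mol at most; a lower member can be named in the gas phase in 157 pairs: in the conductor-like model of acetonitrile the same member is lower in 147, the other in none, and the call is too close in 10; this pair was itself counted.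

For a pair of the class that was not counted, take the difference in the conductor-like model of acetonitrile to be its value in the gas phase: within 0.7 kcal/mol of that value eight times out of ten; the lower member stays the lower in 147 of 157 pairs that can be ranked; single reaction energies are shifted no more than differences in this class: 0.3 kcal/mol against 0.3 kcal/mol in the median; agreement between the two settings is counted; the accuracy of the continuum model is a separate matter.

The rule, applied to this pair, misses by 1.9 kcal/mol, outside the 0.7 kcal/mol allowed; the carbamoyl member stays the lower member, in the gas phase and in the conductor-like model of acetonitrile.

How often such an estimate holds was counted on some computed cases of the class; for further cases it may hold less often.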